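`C[C@H:9]1[CH:7]=[C:3](CC#N)[CH2:6][S:2]1(=O)=O>>C/[CH:9]=[CH:7]/[C:3](CC#N)=[CH2:6].O=[S:2]=O`

`CC(=O)OC[C:3]1=[CH:7][C@H:9](C)[S:2](=O)(=O)[CH2:6]1>>CC(=O)OC[C:3](/[CH:7]=[CH:9]/C)=[CH2:6].O=[S:2]=O`

Each of the two reactions drawn here, read from left to right, is a cheletropic loss of sulfur dioxide from a 3-sulfolene to a diene.

The cyanomethyl member and the acetoxymethyl member share one five-membered ring of a sulfur atom and four carbon atoms. Sulfur S2 carries two oxygen atoms and is bonded to the ring carbons C6 and C9. C6 is a methylene carbon joined to C3, C3 is double-bonded to C7, and C7 is joined to C9, a stereocentre with one hydrogen and a methyl group. Two bonds break in each reaction, C9-S2 and C6-S2, which removes sulfur from the ring; no new bond joins atoms that were apart. Within the carbon chain, C9-C7 rises to a double bond, C3-C6 rises to a double bond, and C7-C3 drops to a single bond. The one group that is changed stands on C3: a cyanomethyl group in the cyanomethyl member, an acetoxymethyl group in the acetoxymethyl member. C3 has no bond to sulfur; it sits next to C6, whose bond to S2 breaks. The products are sulfur dioxide and a diene with the carbon chain C6, C3, C7, C9, the methyl group on C9 and the changed group on C3.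

Electronic energy and the gas phase apply to every barrier here; the geometries come from B3LYP-D3(BJ)/def2-SVP for both levels; for either member a barrier is the height above the reactant at its lowest located minimum; which barrier is the lower is said only for gaps over 1.0 kcal/mol. The cyanomethyl member's barrier stands at 30.9 kcal/mol and the acetoxymethyl member's at 28.6 kcal/mol at M06-2X/def2-TZVP; between the two lies a gap of 2.3 kcal/mol, the acetoxymethyl member being the lower. At ωB97M-V/def2-TZVP the barrier is 32.7 kcal/mol for the cyanomethyl member and 30.7 kcal/mol for the acetoxymethyl member: the two lie 2.0 kcal/mol apart, and the acetoxymethyl member has the lower barrier. The change from M06-2X/def2-TZVP to ωB97M-V/def2-TZVP moves the cyanomethyl member's barrier by +1.8 kcal/mol and the acetoxymethyl member's by +2.1 kcal/mol; the gap between the two, counted as the acetoxymethyl member's barrier less the cyanomethyl member's, changes from -2.3 kcal/mol to -2.0 kcal/mol, by 0.3 kcal/mol. Taking the counted pairs of the class together, 397 pairs of 293 reactions, the same change of level moves a barrier by 2.1 kcal/mol in the median and a pair's gap by 0.2 kcal/mol, sizes without sign; eight of ten gaps move by 0.4 kcal/mol or less; 240 of the pairs have a gap that is called at M06-2X/def2-TZVP: at ωB97M-V/def2-TZVP the order is kept in 227 of these, turned round in none and too close to call in 13; this pair is among those counted. With a further pair of the class in view, the estimate of the gap at ωB97M-V/def2-TZVP is the gap at M06-2X/def2-TZVP, to within 0.4 kcal/mol in eight cases of ten; against a gap's 0.2 kcal/mol, a barrier's own median move is 2.1 kcal/mol: twice as much or more; the 0.4 kcal/mol comes from the spread of the gaps' moves and says nothing of the error of either level. The gap of this pair moves by 0.3 kcal/mol, which lies within the 0.4 kcal/mol that covers eight cases of ten; the acetoxymethyl member has the lower barrier at M06-2X/def2-TZVP and at ωB97M-V/def2-TZVP alike: the order holds.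

How often such an estimate holds was counted on some computed cases of the class; for further cases it may hold less often.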